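`COC(=O)[C:2](C#N)=[N+:5]=[N-:3].CC[CH:9]=[S:4]`

The bonds to look for are C2-S4 and N3-C9, in `COC(=O)[C:2](C#N)=[N+:5]=[N-:3].CC[CH:9]=[S:4]>>CC[C@H:9]1[N:3]=[N:5][C@@:2](C#N)(C(=O)OC)[S:4]1`. Both of them form. C2-N5 drops to a single bond, and S4-C9 drops to a single bond. Read off the drawing, C2 carries the ester group and the cyano group, C9 carries an ethyl group and one hydrogen, and a ring of five atoms closes through S4, C2, N5, N3 and C9. The step drawn here, read from left to right, is a 1,3-dipolar cycloaddition of a diazo compound to a thiocarbonyl group.

What has to be known next? How high does the saddle point of this step stand, and what is meant when a single number is quoted for it? From which zero is it counted, in which kind of energy, at which level? Those answers have to be fixed before any figure means anything. Unless something else is named, an energy here is an electronic energy at ωB97M-V/def2-TZVP on geometries from B3LYP-D3(BJ)/def2-SVP in the gas phase and a barrier is counted from the separated molecules.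

On that convention, the calculation gives a barrier that comes to 12.2 kcal/mol above the separated molecules, in electronic energy at ωB97M-V/def2-TZVP//B3LYP-D3(BJ)/def2-SVP in the gas phase. Is that bare figure the whole answer? With the zero-point energy included, the same saddle point has a barrier that comes to 13.2 kcal/mol above the separated molecules, in electronic energy with zero-point energy at ωB97M-V/def2-TZVP//B3LYP-D3(BJ)/def2-SVP in the gas phase. Enthalpy brings a barrier that comes to 12.7 kcal/mol above the separated molecules, in enthalpy at ωB97M-V/def2-TZVP//B3LYP-D3(BJ)/def2-SVP in the gas phase. And free energy? The harmonic treatment yields a barrier that comes to 26.5 kcal/mol above the separated molecules, in free energy (harmonic, 1 atm) at ωB97M-V/def2-TZVP//B3LYP-D3(BJ)/def2-SVP in the gas phase. Does the handling of the low modes matter to that figure? Their treatment yields a barrier that comes to 27.1 kcal/mol above the separated molecules, in free energy (low modes after Grimme, 1 atm) at ωB97M-V/def2-TZVP//B3LYP-D3(BJ)/def2-SVP in the gas phase. One choice is still open. A standard state is the fixed pressure or concentration of each species to which a free energy is referred, and for dissolved species that reference is a concentration. With that reference, the harmonic free energy stands at a barrier that comes to 24.6 kcal/mol above the separated molecules, in free energy (harmonic, 1 M) at ωB97M-V/def2-TZVP//B3LYP-D3(BJ)/def2-SVP in the gas phase. The low-mode treatment stands at a barrier that comes to 25.2 kcal/mol above the separated molecules, in free energy (low modes after Grimme, 1 M) at ωB97M-V/def2-TZVP//B3LYP-D3(BJ)/def2-SVP in the gas phase.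

So far only the kind of energy has varied. What happens if the structures stay as they are and the level is exchanged? One set of structures, the saddle point and the minima on both sides as optimised at B3LYP-D3(BJ)/def2-SVP, gives a barrier in electronic energy above the separated molecules in the gas phase of 6.8 kcal/mol at B3LYP-D3(BJ)/def2-SVP, 15.4 kcal/mol at B3LYP/6-31G(d), 13.7 kcal/mol at M06-2X/def2-TZVP and 12.2 kcal/mol at ωB97M-V/def2-TZVP. How large is each gap to the level of the geometries? Set against B3LYP-D3(BJ)/def2-SVP, B3LYP/6-31G(d)//B3LYP-D3(BJ)/def2-SVP raises the barrier, counted from the separated molecules, by 8.6 kcal/mol; both barriers are in electronic energy in the gas phase. Likewise, set against B3LYP-D3(BJ)/def2-SVP, M06-2X/def2-TZVP//B3LYP-D3(BJ)/def2-SVP raises the barrier, counted from the separated molecules, by 6.9 kcal/mol; both barriers are in electronic energy in the gas phase.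

Where does the step lead? The step carries a reaction energy of -12.3 kcal/mol between the minima at the two ends of the path, in electronic energy at B3LYP-D3(BJ)/def2-SVP in the gas phase. It also carries a reaction energy of -19.5 kcal/mol between the minima at the two ends of the path, in electronic energy at ωB97M-V/def2-TZVP//B3LYP-D3(BJ)/def2-SVP in the gas phase.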